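In `[H]/N=C(/C)[CH-:3]/[NH+:7]=[N:5]/[H]` the carbon C3 carries a formal negative charge and sits between an imine carbon, which bears a methyl group, and the nitrogen N7. N7 carries a formal positive charge and one hydrogen, and it is drawn with a double bond to N5, the terminal nitrogen with a hydrogen of its own. The partner is methane, `[CH4:4]`, whose only bonds are those from C4 to hydrogen.

The product `[H]/N=C(/C)[CH2:3][NH:7][NH:5][CH3:4]` tells what must happen. C3-H4 forms, C4-N5 forms, and C4-H4 breaks, so methane is split across the two ends of the three-atom unit made of C3, N7 and N5. The bond N7-N5 drops to a single bond, and both formal charges are gone in the product as drawn. At the saddle point the reacting atoms C3, N7, N5, C4 and H4 form a ring of five atoms.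

How high is the barrier for cutting a bond of methane in this way, and how does the number depend on the level at which it is evaluated? For what comes next, the level is B3LYP-D3(BJ)/def2-SVP in the gas phase and the energies are given in electronic energy, unless something else is named; a barrier is counted from the separated molecules. The saddle point and the minima on both sides were optimised there, and the step shows a 51.5 kcal/mol barrier in electronic energy above the separated molecules at B3LYP-D3(BJ)/def2-SVP in the gas phase.

Two other levels were applied as single points to those structures. With the same basis set, the calculation finds a 55.3 kcal/mol barrier in electronic energy above the separated molecules at B3LYP/def2-SVP//B3LYP-D3(BJ)/def2-SVP in the gas phase. As for the difference, set against B3LYP-D3(BJ)/def2-SVP, B3LYP/def2-SVP//B3LYP-D3(BJ)/def2-SVP raises the barrier, counted from the separated molecules, by 3.8 kcal/mol, both in electronic energy in the gas phase. What does the remaining level give? Its result is a 54.2 kcal/mol barrier in electronic energy above the separated molecules at ωB97M-V/def2-TZVP//B3LYP-D3(BJ)/def2-SVP in the gas phase. Here, set against B3LYP-D3(BJ)/def2-SVP, ωB97M-V/def2-TZVP//B3LYP-D3(BJ)/def2-SVP raises the barrier, counted from the separated molecules, by 2.8 kcal/mol, both in electronic energy in the gas phase.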